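Two bonds are at stake in `CS[C:9](=[S:4])[O:2][CH2:8]/[CH:5]=[CH:7]/c1ccccn1>>CS[C:9]([S:4][C@H:7](c1ccccn1)[CH:5]=[CH2:8])=[O:2]`: S4-C7 has to be made and O2-C8 has to be broken. The step drawn here, read from left to right, is a [3,3] rearrangement of an O-allylic thiono compound to the S-allylic thiolo compound, drawn as one step.

On the left, O2 joins C9 to the methylene carbon C8. C9 also carries the methylthio group and is double-bonded to S4. C8 is bonded to C5, and C5 is double-bonded to C7, which bears the pyridine ring. On the right, S4 is bonded to C7, C7 bears the ring and C5, and C5 is double-bonded to C8, now a methylene end. O2 stands on C9 alone. So C9-O2 rises to a double bond and S4-C9 drops to a single bond; C8-C5 rises to a double bond and C5-C7 drops to a single bond. Count the atoms of the chain: S4, C9, O2, C8, C5 and C7 make six, and S4 and C7 are its two ends.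

None of this says in what order things happen or at what cost. Those answers belong to the calculation, and its terms have to be stated. Unless something else is named, an energy here is an electronic energy at B3LYP-D3(BJ)/def2-SVP in the gas phase and a barrier is counted from the minimum at the reactant end of the path. The charges are IAO charges and the bond orders are of Wiberg's kind, in the IAO basis.

How long are O2-C8 and S4-C7 on the climb, and what bond order does each carry? At 24% of the stretch of the path in which the bonds change, the electronic energy at B3LYP-D3(BJ)/def2-SVP in the gas phase is 23.8 kcal/mol above the minimum at the reactant end of the path, with S4-C7 at 2.75 Å (bond order 0.15), O2-C8 at 1.87 Å (0.49). Where does the transition state lie? The transition state lies at 33% of the stretch of the path in which the bonds change. How high is the transition state that trades O2-C8 for S4-C7? The climb comes out as a barrier of 24.7 kcal/mol in electronic energy above the minimum at the reactant end of the path at B3LYP-D3(BJ)/def2-SVP in the gas phase, set beside a barrier of 30.8 kcal/mol in electronic energy above the minimum at the reactant end of the path at ωB97M-V/def2-TZVP//B3LYP-D3(BJ)/def2-SVP in the gas phase.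

Is that transition state early or late, once the bond orders of S4-C7 and O2-C8 are averaged? Early or late is judged here by the bond orders: on average the two forming and breaking bonds have come 44% of their way at the transition state (early under 40%, late over 60%), which makes it central; the place on the way, in per cent of the stretch, is a second measure. Do S4-C7 and O2-C8 change together or one after the other? Along the path S4-C7 lags behind O2-C8. By which point of the stretch has each bond made its midway change? O2-C8 has made half of its change by 27% of the stretch of the path in which the bonds change, and S4-C7 has made half of its change by 55% of that stretch. The path has a single stage.

What remains of O2-C8, and what stands of S4-C7, at the middle of the stretch? At 50% of the stretch of the path in which the bonds change, the electronic energy at B3LYP-D3(BJ)/def2-SVP in the gas phase is 22.9 kcal/mol above the minimum at the reactant end of the path, with S4-C7 at 2.56 Å (bond order 0.41), O2-C8 at 2.23 Å (0.15). The point at 50% of that stretch is not the path's end: its energy stands 28.0 kcal/mol above the minimum at the product end of the path. The drawn step has a reaction energy that comes to -5.1 kcal/mol in electronic energy between the minima at the two ends of the path at B3LYP-D3(BJ)/def2-SVP in the gas phase.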